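Exam question: follow the step `C[C:7]1(C)[CH:9]=[C:5](c2ncco2)[CH:6]=[CH:3][S:8]1>>C[C:7](C)=[CH:9]/[C:5](c1ncco1)=[CH:6]\[CH:3]=[S:8]` along its path from the reactant end to the product end, and state the height of its barrier.

The answer begins with the drawing. C7 is the saturated ring carbon: it carries two methyl groups and is bonded to S8 and C9. S8 stands next to it and is also bonded to C3. C9, C6 and C3 each carry one hydrogen, and C5, between C9 and C6, carries an oxazole ring through the carbon that lies between that ring's nitrogen and oxygen. The reactant has a six-membered ring, and the oxazole ring on it has five members. The ring double bonds are drawn at C9-C5 and C6-C3. As drawn, from left to right, this step is a six-electron ring opening of a 2H-thiopyran, in which the bond from sulfur to the saturated ring carbon breaks, to an open-chain thiocarbonyl compound with a cis middle double bond.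

In the product the atoms S8, C3, C6, C5, C9 and C7 form an open chain, with S8 at one end and C7, still bearing its two methyl groups, at the other. The oxazole ring stays on C5. Comparing the two drawings, S8-C7 breaks. C7-C9, C5-C6 and S8-C3 each rise to a double bond, and C9-C5 and C6-C3 each drop to a single bond.

Now the path. The level is B3LYP-D3(BJ)/def2-SVP in the gas phase, the energies are given in electronic energy and a barrier is counted from the minimum at the reactant end of the path, unless something else is named. By bond order is meant the Wiberg bond order in the IAO basis. Along the path the bonds change in one stage. The bond to follow along it is S8-C7, and the point at 4% of the stretch of the path in which the bonds change has an electronic energy at B3LYP-D3(BJ)/def2-SVP in the gas phase of 5.5 kcal/mol above the minimum at the reactant end of the path, with 2.02 Å for S8-C7 (bond order 0.88).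

Where does S8-C7 reach the midpoint of its change? S8-C7 reaches half of its change at 50% of the stretch of the path in which the bonds change. Where does the transition state lie? 67% of that stretch lies before the transition state. How high is the transition state? The calculation finds a 21.9 kcal/mol barrier at B3LYP-D3(BJ)/def2-SVP in the gas phase, in electronic energy, above the minimum at the reactant end of the path. Beside it stands a 30.7 kcal/mol barrier at ωB97M-V/def2-TZVP//B3LYP-D3(BJ)/def2-SVP in the gas phase, in electronic energy, above the minimum at the reactant end of the path. How far has S8-C7 come at the transition state? Early or late is judged here by the bond order: the breaking bond has come 74% of its way at the transition state (early under 40%, late over 60%), which makes it late; the place on the way, in per cent of the stretch, is a second measure.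

Then S8 and C7 are the atoms to look at once more, and the point at 76% of the stretch of the path in which the bonds change has an electronic energy at B3LYP-D3(BJ)/def2-SVP in the gas phase of 21.6 kcal/mol above the minimum at the reactant end of the path, with 2.72 Å for S8-C7 (bond order 0.20). From the point at 76% of that stretch the energy has 4.3 kcal/mol yet to fall to the minimum at the product end of the path. The step comes with a 17.3 kcal/mol reaction energy at B3LYP-D3(BJ)/def2-SVP in the gas phase, in electronic energy, between the minima at the two ends of the path.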